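Notes to self on the ring closure between `CC(=O)[N-:2][N+:6](C)=[CH2:5]` and `c1csc([C:1]#[CH:8])c1`, giving `CC(=O)[N:2]1[N:6](C)[CH2:5][C:1](c2cccs2)=[CH:8]1`.

Start with what sits where. In the first partner, N2 carries the formal negative charge and is bonded to the carbonyl carbon of an acetyl group. Its neighbour N6 carries the formal positive charge, holds a methyl group, and is drawn with a double bond to the methylene carbon C5. The reacting chain in this partner is thus C5, N6, N2, with the two ends being a bare methylene and an acylated nitrogen. In the second partner, C1 and C8 are the two carbons of a triple bond. C1 is attached to a thiophene ring at the carbon next to sulfur; C8 is the terminal carbon and carries only a hydrogen.

Now the product. C5 is bonded to C1, and N2 is bonded to C8, so the thienyl-bearing carbon ends up next to the methylene and the terminal carbon ends up next to the acylated nitrogen. As drawn, the product holds a five-membered ring with both nitrogens in it. The bookkeeping: C5-C1 forms, N2-C8 forms, C5-N6 drops to a single bond, and the triple bond of the alkyne is drawn as a double bond in the product. The formal charges on the nitrogens are gone.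

Questions to carry along the path. How do the lengths of the new bonds stand near the reactant end, and what is the energy there? Where does the transition state lie? How high is the barrier? Do the two new bonds change together or one after the other?

Conventions, so I do not trip over them later: energies are given in electronic energy at B3LYP-D3(BJ)/def2-SVP in the gas phase, unless something else is named, and a barrier is counted from the complex of the two partners. Also, by bond order is meant the Wiberg bond order in the IAO basis, by charge the IAO charge.

Look at the two contacts between the partners near the reactant end, the methylene carbon against the thienyl-bearing carbon and the acylated nitrogen against the terminal carbon. In the calculation, 3% into the stretch of the path in which the bonds change, the electronic energy at B3LYP-D3(BJ)/def2-SVP in the gas phase stands at 6.2 kcal/mol above the complex of the two partners; C5-C1 is 2.87 Å long (bond order 0.05), N2-C8 is 2.53 Å long (0.08).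

Next thing to locate is the top of the profile. On that, the transition state lies at 39% of the stretch of the path in which the bonds change. The climb comes out as a barrier in electronic energy above the complex of the two partners at B3LYP-D3(BJ)/def2-SVP in the gas phase that comes to 10.5 kcal/mol. A single-point energy on the same geometries yields a barrier in electronic energy above the complex of the two partners at ωB97M-V/def2-TZVP//B3LYP-D3(BJ)/def2-SVP in the gas phase that comes to 14.3 kcal/mol.

Then look again at the same two contacts, beyond the saddle point, and compare the entries for each bond with those noted above. The computed path says that 49% into the stretch of the path in which the bonds change, the electronic energy at B3LYP-D3(BJ)/def2-SVP in the gas phase stands at 9.2 kcal/mol above the complex of the two partners; C5-C1 is 2.25 Å long (bond order 0.38), N2-C8 is 2.08 Å long (0.42).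

That leaves the question of sequence for the two new bonds. The calculation finds that along the path C5-C1 and N2-C8 change together.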